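`CC(=O)[C:5](C)=[N+:8]=[N-:3].C[C:7]#[C:4]c1ccco1`

Two bonds have to be made, C5-C7 and N3-C4, in the reaction `CC(=O)[C:5](C)=[N+:8]=[N-:3].C[C:7]#[C:4]c1ccco1>>CC(=O)[C@@:5]1(C)[N:8]=[N:3][C:4](c2ccco2)=[C:7]1C`.

The step drawn here, read from left to right, is a 1,3-dipolar cycloaddition of a diazo compound to an alkyne.

Read the two partners atom by atom. In the diazo compound the chain runs C5, N8, N3, with the formal positive charge on N8 and the formal negative charge on N3. C5 carries a methyl group and an acetyl group. In the alkyne, C7 carries a methyl group and C4 carries a furan ring, which stands on C4 on both sides of the arrow. The new bonds tie the two ends of the diazo chain to the two alkyne carbons: C5 goes to C7, and N3 goes to C4. The ring closed in this way has five atoms, in the order C5, N8, N3, C4, C7. No bond is drawn as broken. C5-N8 drops to a single bond. C7-C4, drawn triple in the alkyne, is drawn double in the ring. C5 then bears the methyl group, the acetyl group, N8 and C7.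

Following this step along its path takes energies and bond orders. The level is B3LYP-D3(BJ)/def2-SVP in the gas phase, the energies are given in electronic energy and a barrier is counted from the complex of the two partners, unless something else is named. By bond order is meant the Wiberg bond order in the IAO basis, by charge the IAO charge.

The atoms to watch are C5 and C7 on one side, N3 and C4 on the other. 4% into the stretch of the path in which the bonds change, the electronic energy at B3LYP-D3(BJ)/def2-SVP in the gas phase stands at 17.5 kcal/mol above the complex of the two partners; C5-C7 is 2.63 Å long (bond order 0.06), N3-C4 is 2.55 Å long (0.06).

Where does the transition state lie? The transition state is reached at 35% of the stretch of the path in which the bonds change. The path has a single stage. At the transition state the reacting atoms form a ring of five atoms, and the carbonyl group on C5 is s-trans, with its oxygen on the side of its bond to C5 away from the double bond C5-N8.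

How high does the transition state stand? The path carries a 24.9 kcal/mol barrier above the complex of the two partners, in electronic energy at B3LYP-D3(BJ)/def2-SVP in the gas phase. Beside it stands a 25.5 kcal/mol barrier above the complex of the two partners, in electronic energy at ωB97M-V/def2-TZVP//B3LYP-D3(BJ)/def2-SVP in the gas phase.

How far have the forming bonds C5-C7 and N3-C4 come at the transition state? At the transition state the two forming bonds stand, on average, at 28% of their change in bond order; under 40% counts as early and over 60% as late, so it is early; the per cent of the stretch measures something else, the place on the way.

What do the distances C5-C7 and N3-C4 look like on the far side of the transition state? 97% into the stretch of the path in which the bonds change, the electronic energy at B3LYP-D3(BJ)/def2-SVP in the gas phase stands at 20.7 kcal/mol below the complex of the two partners; C5-C7 is 1.57 Å long (bond order 0.95), N3-C4 is 1.57 Å long (0.98). The point at 97% of that stretch is not the path's end: its energy stands 13.7 kcal/mol above the minimum at the product end of the path. The step has a -34.4 kcal/mol reaction energy between the minima at the two ends of the path, in electronic energy at B3LYP-D3(BJ)/def2-SVP in the gas phase. B3LYP-D3(BJ)/def2-SVP puts this step's reaction energy too high: on the same geometries ωB97M-V/def2-TZVP gives -41.5 kcal/mol.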